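Let us look at what sits on the reacting atoms in `Clc1cccc([N:7]=[N+:4]=[N-:3])c1.C[C:8]#[CH:5]>>C[c:8]1[n:7](-c2cccc(Cl)c2)[n:4][n:3][cH:5]1`. N7 of the azide carries the chlorophenyl ring, N4 stands in the middle, and N3 at the far end bears no group. On the alkyne, C8 bears the methyl group and C5 bears a hydrogen. Two bonds form, N7-C8 and N3-C5. The product ring counts five atoms, and the methyl group and the chlorophenyl ring sit on neighbouring ring atoms. The step drawn here, read from left to right, is a 1,3-dipolar cycloaddition of an azide to an alkyne.

What would we anticipate from the structures alone? The forecaster reasoned that this pairing of the two ends would be the weaker of the two possible electronic matches, but was probably mistaken, as joining the azide's electrophilic N3 to the alkyne's more nucleophilic C5 is usually the better match. It expected the methyl group beside the aryl ring to nudge the barrier upward. The forecaster argued that two pi bonds would be traded for two new sigma bonds. It also thought that the azide would give up its cumulated bonds, and that the new ring would gain stabilisation. The reaction energy should then be strongly negative.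

Before we write any energy on the board, we need a convention. Unless the sentence names something else, read every energy as electronic energy at ωB97M-V/def2-TZVP on geometries from B3LYP-D3(BJ)/def2-SVP in the gas phase and every barrier as measured from the separated molecules. For the climb to the saddle point, the calculation finds a barrier of 20.3 kcal/mol at ωB97M-V/def2-TZVP//B3LYP-D3(BJ)/def2-SVP in the gas phase, in electronic energy, above the separated molecules. The blind forecast of 26.0 kcal/mol for the barrier in electronic energy above the separated molecules at ωB97M-V/def2-TZVP//B3LYP-D3(BJ)/def2-SVP in the gas phase lies 5.7 kcal/mol over the calculated value.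

Now we go through the kinds of energy, one at a time. With zero-point energy included, we have a barrier of 21.2 kcal/mol at ωB97M-V/def2-TZVP//B3LYP-D3(BJ)/def2-SVP in the gas phase, in electronic energy with zero-point energy, above the separated molecules. Enthalpy brings us to a barrier of 20.7 kcal/mol at ωB97M-V/def2-TZVP//B3LYP-D3(BJ)/def2-SVP in the gas phase, in enthalpy, above the separated molecules. For free energy we write down a barrier of 32.1 kcal/mol at ωB97M-V/def2-TZVP//B3LYP-D3(BJ)/def2-SVP in the gas phase, in free energy (harmonic, 1 atm), above the separated molecules. Treating the low modes separately gives a barrier of 32.9 kcal/mol at ωB97M-V/def2-TZVP//B3LYP-D3(BJ)/def2-SVP in the gas phase, in free energy (low modes after Grimme, 1 atm), above the separated molecules.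

The standard state of a free energy for dissolved species is the reference concentration at which each molecule is counted, a molar concentration in place of a fixed gas pressure. On that molar footing we have a barrier of 30.2 kcal/mol at ωB97M-V/def2-TZVP//B3LYP-D3(BJ)/def2-SVP in the gas phase, in free energy (harmonic, 1 M), above the separated molecules. With the low modes treated separately, the entry becomes a barrier of 31.0 kcal/mol at ωB97M-V/def2-TZVP//B3LYP-D3(BJ)/def2-SVP in the gas phase, in free energy (low modes after Grimme, 1 M), above the separated molecules.

Next we keep the geometries and change the level. The barrier in electronic energy above the separated molecules in the gas phase, always with the saddle point and the minima on both sides as optimised at B3LYP-D3(BJ)/def2-SVP, comes to 14.3 kcal/mol at B3LYP-D3(BJ)/def2-SVP, 12.2 kcal/mol at B3LYP-D3(BJ)/6-31G(d), 14.3 kcal/mol at PBE0-D3(BJ)/def2-SVP, 21.9 kcal/mol at ωB97X-D/def2-TZVP and 20.3 kcal/mol at ωB97M-V/def2-TZVP. We then mark each one against the level of the geometry. Going from B3LYP-D3(BJ)/def2-SVP to B3LYP-D3(BJ)/6-31G(d)//B3LYP-D3(BJ)/def2-SVP, in electronic energy in the gas phase, lowers the barrier, counted from the separated molecules, by 2.1 kcal/mol. Going from B3LYP-D3(BJ)/def2-SVP to PBE0-D3(BJ)/def2-SVP//B3LYP-D3(BJ)/def2-SVP, in electronic energy in the gas phase, moves the barrier, counted from the separated molecules, by 0.0 kcal/mol: the two values count as about the same. Going from B3LYP-D3(BJ)/def2-SVP to ωB97X-D/def2-TZVP//B3LYP-D3(BJ)/def2-SVP, in electronic energy in the gas phase, raises the barrier, counted from the separated molecules, by 7.6 kcal/mol.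

Where does the step lead? The path spans a reaction energy of -65.2 kcal/mol at ωB97M-V/def2-TZVP//B3LYP-D3(BJ)/def2-SVP in the gas phase, in electronic energy, between the minima at the two ends of the path. The separated molecules show a reaction energy of -70.1 kcal/mol at ωB97M-V/def2-TZVP//B3LYP-D3(BJ)/def2-SVP in the gas phase, in electronic energy, between the separate, relaxed molecules of the two sides. The blind forecast of -62.0 kcal/mol for the reaction energy in electronic energy between the separate, relaxed molecules of the two sides at ωB97M-V/def2-TZVP//B3LYP-D3(BJ)/def2-SVP in the gas phase lies 8.1 kcal/mol over the calculated value.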